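`C#C[CH2:9][C:7](=O)[NH2:8]`

A carbonyl oxygen and an amide nitrogen sit on C7, and an ethynyl group sits next to it on C9, in the step drawn as `C#C[CH2:9][C:7](=O)[NH2:8]>>C#C[CH3:9].O=[C:7]=[NH:8]`. By its class are meant the steps of two public data sets, computed anew, that share its pattern of bonds formed, broken and changed in order between the same elements.

The reactant is a primary amide whose short open chain ends in a terminal alkyne. C7 is the carbonyl carbon and bears no hydrogen. N8 is the amide nitrogen and bears two hydrogens, of which H8 is the one that moves. C9 is the methylene carbon that stands between C7 and the triple bond, and it bears two hydrogens of its own. As drawn, the molecule carries no formal charge on any atom. The reacting atoms are C7, N8, H8 and C9, and at the saddle point they form a ring of four atoms. The carbonyl oxygen stays on C7, the second hydrogen stays on N8, and the carbon-carbon triple bond is drawn alike on both sides of the arrow. N8-H8 breaks and C9-H8 forms, so H8 passes from the nitrogen to the methylene carbon, and C9 becomes the methyl carbon of propyne. In the same step C7-C9 breaks, so the chain parts into two molecules. N8-C7 rises to a double bond, and the second molecule is isocyanic acid, in which C7 bears two double bonds, one to oxygen and one to N8, and N8 bears one hydrogen.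

Barriers from the minimum at the reactant end of the path, in electronic energy, in the gas phase, on geometries optimised at B3LYP-D3(BJ)/def2-SVP. +0.7 kcal/mol: by so much this step's barrier moves from M06-2X/def2-TZVP, 85.5 kcal/mol, to ωB97M-V/def2-TZVP, 86.2 kcal/mol. For that change the class's median is -0.5 kcal/mol over 175 steps computed alike; eight of ten lie between -2.0 kcal/mol and +0.7 kcal/mol; this step lies at the upper edge of that span. Between M06-2X/def2-TZVP and ωB97M-V/def2-TZVP the class's median move is small, -0.5 kcal/mol: on a next step of this class computed alike it is the allowance that counts: 1.5 kcal/mol around the barrier at M06-2X/def2-TZVP with the median added, as in eight of ten or more of these steps. For this step the sum is 85.0 kcal/mol and the barrier at ωB97M-V/def2-TZVP 86.2 kcal/mol: 1.2 kcal/mol apart, within the allowance; with nothing added the two barriers lie 0.7 kcal/mol apart; this step is one of the 175 steps counted.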